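Start at the reactant end, with two separate molecules and nothing yet joined between them. One is the nitrile sulfide `C[C:8]#[N+:5][S-:3]`, a chain of carbon, nitrogen and sulfur: C8 carries a methyl group and is drawn triple-bonded to N5, N5 carries the plus charge, and S3 at the other end carries the minus charge. The other is the carbonyl partner `C[CH:1]=[O:6]`: C1 carries a methyl group and a hydrogen, and is drawn double-bonded to O6.

Written out in full, the reaction is `C[C:8]#[N+:5][S-:3].C[CH:1]=[O:6]>>C[C:8]1=[N:5][S:3][C@H:1](C)[O:6]1`. The step drawn here, read from left to right, is a 1,3-dipolar cycloaddition of a nitrile sulfide to a carbonyl group.

The product on the right is a five-membered ring made of two carbons, a nitrogen, a sulfur and an oxygen. To get there, the two molecules have to be stitched together at both ends of the chain. Two bonds form: C8-O6 joins the carbon of the chain to the carbonyl oxygen, and S3-C1 joins the sulfur to the carbonyl carbon. The drawing also changes two bonds already in place: O6-C1 drops to a single bond, and C8-N5 drops from triple to double. The plus and minus charges of the chain are gone from the drawn product.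

For a chemist planning this, the things worth knowing are where the atoms stand along the way and what the climb costs. Two conventions come with the numbers. Unless something else is named, an energy here is an electronic energy at B3LYP-D3(BJ)/def2-SVP in the gas phase, and a barrier is counted from the complex of the two partners. The charges are IAO charges and the bond orders are of Wiberg's kind, in the IAO basis.

How far apart are C8 and O6, and S3 and C1, at a point near the start? 4% into the stretch of the path in which the bonds change, the electronic energy at B3LYP-D3(BJ)/def2-SVP in the gas phase stands at 3.1 kcal/mol above the complex of the two partners; C8-O6 is 2.54 Å long (bond order 0.03), S3-C1 is 2.92 Å long (0.09).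

The climb has to pass a transition state somewhere between the two ends, with C8, O6, S3 and C1 all involved. Where does the transition state lie? The transition state lies at 49% of the stretch of the path in which the bonds change.

How high does it stand? The calculation finds a barrier in electronic energy above the complex of the two partners at B3LYP-D3(BJ)/def2-SVP in the gas phase that comes to 10.9 kcal/mol. Right beside it stands a barrier in electronic energy above the complex of the two partners at ωB97M-V/def2-TZVP//B3LYP-D3(BJ)/def2-SVP in the gas phase that comes to 11.6 kcal/mol.

How much of their change have C8-O6 and S3-C1 made at the transition state? The two forming bonds have made 34% of their change in bond order at the transition state, on average: by that measure (under 40% early, over 60% late) it is early; where it lies on the way, in per cent of the stretch, is another measure. Along the path the bonds change in one stage.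

What do C8-O6 and S3-C1 look like at a point near the close of the stretch? 99% into the stretch of the path in which the bonds change, the electronic energy at B3LYP-D3(BJ)/def2-SVP in the gas phase stands at 19.3 kcal/mol below the complex of the two partners; C8-O6 is 1.39 Å long (bond order 1.00), S3-C1 is 2.08 Å long (0.86). The point at 99% of that stretch is not the path's end: its energy stands 5.3 kcal/mol above the minimum at the product end of the path. The step as a whole comes out with a -24.6 kcal/mol reaction energy in electronic energy between the minima at the two ends of the path at B3LYP-D3(BJ)/def2-SVP in the gas phase. On the same geometries the more reliable ωB97M-V/def2-TZVP puts this step's reaction energy about 7 kcal/mol lower than B3LYP-D3(BJ)/def2-SVP does, which would make it about -32 kcal/mol.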